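Student: In this fragmentation, where along the path does the transition state lie, and how high is the barrier?

Tutor: Let us begin at the reactant end, with the molecule as drawn: `C[CH2:4][C:9](=O)[N:8](O)[CH:5]=[O:7]`. The nitrogen N8 carries three things: a hydroxyl group, a formyl group made of C5, H5 and O7, and a propanoyl group whose carbonyl carbon is C9. The methylene carbon C4 is bonded to C9 and to a methyl group.

Now look at the products: `[O+:7]#[C-:5]`, `C[CH3:4]` and `O=[C:9]=[N:8]O`. Reading the two sides against each other tells us which bonds must change. H5 leaves the formyl carbon, so C5-H5 breaks. It ends up on the methylene carbon, so C4-H5 forms. The ethyl group leaves the carbonyl carbon, so C4-C9 breaks. The formyl carbon leaves the nitrogen, so N8-C5 breaks. That is one bond formed and three broken, and one molecule turns into three. At the transition state, five of the six named atoms form a ring, and O7 is the labelled atom outside it.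

Your question then splits into several. Where do the four bonds stand partway up the climb? Where does the transition state lie? How high is it? And what is left of the old bonds near the product end?

Two conventions come before any number. For the bonds, the bond orders are of Wiberg's kind, in the IAO basis. For the energies, the level is B3LYP-D3(BJ)/def2-SVP in the gas phase and the energies are given in electronic energy, unless something else is named; a barrier is counted from the minimum at the reactant end of the path.

Look at the hydrogen H5 between its two carbons, and at the two bonds that hold C9 and C5 to their neighbours. 25% into the stretch of the path in which the bonds change, the electronic energy at B3LYP-D3(BJ)/def2-SVP in the gas phase stands at 69.1 kcal/mol above the minimum at the reactant end of the path; C4-H5 is 1.76 Å long (bond order 0.09), C5-H5 is 1.13 Å long (0.81), C4-C9 is 2.12 Å long (0.63), N8-C5 is 1.52 Å long (0.95).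

Next, the position of the top. According to the calculation, the transition state lies at 39% of the stretch of the path in which the bonds change. As for its character, judged by how far the bond changes have come, the transition state is central. Of the two heavy-atom bonds being given up, which has come further there? The bond orders say that at the transition state, N8-C5 is less advanced than C4-C9. Do the changes come in separate phases? In the calculation, along the path the bonds change in one stage.

Now the height. The climb comes out as a 94.2 kcal/mol barrier in electronic energy above the minimum at the reactant end of the path at B3LYP-D3(BJ)/def2-SVP in the gas phase. Single-point energies on the same geometries give a 99.0 kcal/mol barrier in electronic energy above the minimum at the reactant end of the path at ωB97M-V/def2-TZVP//B3LYP-D3(BJ)/def2-SVP in the gas phase.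

Finally, go to the far side and look at the same four bonds, now asking how separate the three fragments are. 97% into the stretch of the path in which the bonds change, the electronic energy at B3LYP-D3(BJ)/def2-SVP in the gas phase stands at 52.6 kcal/mol above the minimum at the reactant end of the path; C4-H5 is 1.08 Å long (bond order 0.92), C5-H5 is 2.13 Å long (0.02), C4-C9 is 2.80 Å long (0.01), N8-C5 is 2.18 Å long (0.17).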